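Which bonds have to be made and broken in `O=[C:4]1[CH2:7][C@@:3](c2cccc(Cl)c2)(C(F)(F)F)[O:2]1>>O=[C:4]=[CH2:7].FC(F)(F)[C:3](c1cccc(Cl)c1)=[O:2]`, and what separates its two sides?

Start with the breaking: C7-C3 and O2-C4 are the two bonds that break, and both are single bonds of the ring in the reactant.

As drawn, from left to right, this step is a [2+2] cycloreversion of a beta-lactone to a ketene and a carbonyl compound.

Now the reactant, `O=[C:4]1[CH2:7][C@@:3](c2cccc(Cl)c2)(C(F)(F)F)[O:2]1`: it is a lactone with a four-membered ring. O2 is the ring oxygen, bonded to the carbonyl carbon C4 and to C3, and C7 is the methylene carbon that joins C4 to C3. C4 also bears the carbonyl oxygen outside the ring, and C7 bears two hydrogens. C3 is a stereocentre and bears a trifluoromethyl group and a phenyl ring with chlorine in the meta position.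

One product is the ketene `O=[C:4]=[CH2:7]`, with C7 as its methylene end. In it, C7-C4 rises to a double bond. The other product is the ketone `FC(F)(F)[C:3](c1cccc(Cl)c1)=[O:2]`, in which C3-O2 rises to a double bond. C3 is now a carbonyl carbon, and its drawn configuration is gone. No pair of atoms gains a bond that it lacked in the reactant: each new double bond joins two atoms already bonded in the ring. Each product takes two of the ring atoms, C4 and C7 in the ketene, C3 and O2 in the ketone.

Throughout this class one molecule becomes two; for both reaction energies the reactant side's energy is taken off the product side's: a difference between the separate, relaxed molecules of the two sides; everything here is at B3LYP-D3(BJ)/def2-SVP in the gas phase, the geometries and harmonic frequencies too; 298.15 K, every species an ideal gas at 1 atm. For this step the calculation gives a reaction energy of 31.0 kcal/mol in electronic energy and of 13.9 kcal/mol in free energy: its correction is -17.1 kcal/mol. One molecule ends as two, so vibration has turned into free motion: the entropy term alone comes to -13.8 kcal/mol; zero-point energy and thermal enthalpy make up the other -3.3 kcal/mol of the correction. Over 8,144 computed steps of every class in which one molecule becomes two (up to 24 non-hydrogen atoms), the median of the corrections is -15.1 kcal/mol and four in five fall between -17.1 kcal/mol and -13.3 kcal/mol; where no class is known, take 15.1 kcal/mol off the electronic reaction energy and keep a margin of 2.0 kcal/mol. That margin comes from the steps counted, most of which lose a small molecule, and does not hold for every class: many steps that split a molecule take off about 18 kcal/mol. Counting this class alone, 167 steps give a median correction of -17.5 kcal/mol, four in five between -18.4 kcal/mol and -16.9 kcal/mol; this step's own correction lies inside that range. With the class known, take 17.5 kcal/mol off a further step's electronic reaction energy to get the one in free energy, with a margin of 0.9 kcal/mol, as far as that range reaches from the median; neither margin says how accurate a reaction energy is at this level: each measures the spread of the correction. Worked on this step, the rule by the count of molecules gives 15.9 kcal/mol; computed: 13.9 kcal/mol; 2.0 kcal/mol apart, inside the count's margin of 2.0 kcal/mol. By the class's median, 31.0 kcal/mol less 17.5 kcal/mol, the estimate for this step is 13.5 kcal/mol: a gap of 0.4 kcal/mol to the computed 13.9 kcal/mol, inside the class's margin of 0.9 kcal/mol; the nearer estimate is the class's.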